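`F[C:4](F)(F)[C:2](=[O:6])[N:1]1[CH2:3]CC[C@@]([CH2:5]1)(c1ccccc1)C1CCN(Cc2ccc(cc2)Br)CC1`

A: The part that moves is the bond C2-N1 in this molecule: `F[C:4](F)(F)[C:2](=[O:6])[N:1]1[CH2:3]CC[C@@]([CH2:5]1)(c1ccccc1)C1CCN(Cc2ccc(cc2)Br)CC1`.

B: The motion is a turn around the bond from carbon to nitrogen of a tertiary amide.

A: On one side of that bond, C2 carries the carbonyl oxygen O6 and C4, the carbon of a trifluoromethyl group. That whole trifluoroacetyl unit swings as a block against the ring.

B: The origin of both energies and geometries is OrbMol v2, which is a neural network potential.

A: On the other side, N1 belongs to a piperidine ring and is bonded to the methylene carbons C3 and C5. These neighbours are unlike. C5 is bonded to a quaternary ring carbon that bears a phenyl group and another piperidine ring, and the nitrogen of that ring holds a benzyl group with bromine at its para position. C3 leads on into unsubstituted ring methylenes.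

B: The drawing serves for start and end alike, and the quaternary carbon keeps its configuration throughout. What differs between the ends, then?

A: At the outset C5 stands on the side of O6, and at the finish C3 does.

B: Where do C3 and C5 go on the way across?

A: At the top both groups on N1 lean toward O6, one on each face of the carbonyl plane. The torsion O6-C2-N1-C3 runs from about 175° at the outset to 63° at the top and to about -5° at the finish. At the top the torsion O6-C2-N1-C5 comes to -61°; it is about 5° at the outset and about 180° at the finish.

B: Does N1 stay in one plane with its neighbours?

A: The total of the bond angles around N1 moves from 360° through about 335° at the top to 360°.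

B: What happens to the bonds at C2?

A: At the outset C2-N1 is 1.35 Å, at the top 1.42 Å, at the finish 1.35 Å. At the top C2-O6 stands at 1.19 Å; it is 1.21 Å at the outset and 1.21 Å at the finish. C2-C4 runs from 1.55 Å at the outset to 1.54 Å at the top and to 1.55 Å at the finish.

B: What does the crossing cost?

A: Gas-phase electronic energy is meant, counted from the first minimum, unless said otherwise. The turn demands a 17.1 kcal/mol barrier in electronic energy, and the same crossing carries a barrier of 16.2 kcal/mol in free energy (298 K, one atmosphere, Grimme's treatment of low modes). A single starting conformer stands behind the barrier.

B: How do the two ends compare?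

A: The end minus the start is 0.8 kcal/mol in electronic energy, too little to call one the lower.

B: Only one of the two paths over the top was calculated.

A: The free energy of the step at 298 K comes to 0.9 kcal/mol.

B: OrbMol v2 was built to copy ωB97M-V in def2-TZVPD.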